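`C[C@H:8]1[CH:1]=[C:2](c2ccncc2)[CH2:6][C:4]1=[O:9]`

The forecaster thought of the carbonyl carbon C4 on seeing `C[C@H:8]1[CH:1]=[C:2](c2ccncc2)[CH2:6][C:4]1=[O:9]>>C/[CH:8]=[CH:1]/[C:2](c1ccncc1)=[CH2:6].[C-:4]#[O+:9]`. As drawn, from left to right, this step is a cheletropic loss of carbon monoxide from a cyclic ketone to a diene. The ring as drawn has five atoms: C8, C1, C2, C6 and C4. C8 carries a methyl group, C2 carries the pyridyl group, C6 is a methylene carbon, and C4 bears O9 as its carbonyl oxygen. A double bond joins C1 and C2. Two bonds must break, C8-C4 and C6-C4, and C4 leaves with O9 as carbon monoxide. On the product side, C8-C1 rises to a double bond, C2-C6 rises to a double bond, and C1-C2 drops to a single bond.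

The forecaster reasoned that both bonds from C4 would be severed in one event with a single transition state. The two ends of the ring looked different to the forecaster. The forecaster reasoned that the methyl group on C8 would stabilise partial radical character there as C8-C4 stretched. It thought that C6 could draw only on the pyridyl group at C2, which is probably mistaken: C6 is allylic, like C8, and radical character on C6 would spread to C1 rather than into the pyridyl group. The forecaster concluded that C8-C4 would be distinctly longer at the transition state, and that C6-C4 would stay at a shorter distance. Both breaking bonds should stand beyond their normal length at that point. The forecaster guessed a length for each of them.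

For the energy, the pyridyl group should help delocalise the forming diene and lower the barrier modestly, and the methyl group on C8 should do the same. The forecaster argued that the intrinsic cost of breaking two carbon-carbon bonds would outweigh both effects. It mistakenly thought that the contraction of the carbon-oxygen bond toward a triple bond should add to that cost, when in fact this strengthens the bond and offsets part of the cost. The forecaster inferred a value for the barrier from that balance. The forecaster pictured a saddle point with the diene still out of plane and the carbon-oxygen bond still short of a full triple bond. It reasoned that such a structure would lie centrally between reactant and products.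

Three questions remain: how high the barrier is, how long the two breaking bonds are, and where the saddle point lies on the path. Energy comes next. The level is ωB97M-V/def2-TZVP//B3LYP-D3(BJ)/def2-SVP in the gas phase and the energies are given in free energy (harmonic, 1 M), unless something else is named; a barrier is counted from the reactant at its lowest located minimum. Along the reaction coordinate, the path has a single stage. The calculation gives a reaction energy of 11.7 kcal/mol in free energy (harmonic, 1 M) between the separate, relaxed molecules of the two sides at ωB97M-V/def2-TZVP//B3LYP-D3(BJ)/def2-SVP in the gas phase. The climb to the saddle point comes out as a barrier of 51.7 kcal/mol in free energy (harmonic, 1 M) above the reactant at its lowest located minimum at ωB97M-V/def2-TZVP//B3LYP-D3(BJ)/def2-SVP in the gas phase. The blind forecast of 45.0 kcal/mol for the barrier in free energy (harmonic, 1 M) above the reactant at its lowest located minimum at ωB97M-V/def2-TZVP//B3LYP-D3(BJ)/def2-SVP in the gas phase lies 6.7 kcal/mol under the calculated value.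

On the methyl-bearing side of the ring, the path has C8-C4 at 1.54 Å at the reactant end of the path and then C8-C4 at 2.18 Å at the transition state. The forecast of 2.35 Å for C8-C4 is 0.17 Å longer than the calculated value. On the methylene side, the path has C6-C4 at 1.53 Å at the reactant end of the path and then C6-C4 at 2.06 Å at the transition state. The forecast of 2.05 Å for C6-C4 is 0.01 Å shorter than the calculated value and counts as a hit. Set side by side, C6-C4 at the transition state, 2.06 Å, is shorter than C8-C4, 2.18 Å.

Charges are IAO charges and bond orders are Wiberg bond orders in the IAO basis, at B3LYP-D3(BJ)/def2-SVP. The two breaking bonds show a C8-C4 bond order of 0.36 at the transition state and a C6-C4 bond order of 0.44. The carbon skeleton of the diene shows a C8-C1 bond order of 1.43, a C2-C6 bond order of 1.35 and a C1-C2 bond order of 1.37. The departing carbonyl unit has a C4-O9 bond order of 2.25. The carbonyl carbon carries 0.39 e on C4 at the reactant end of the path and then 0.20 e on C4 at the transition state. Its methyl-bearing neighbour carries -0.15 e on C8 at the reactant end of the path and then -0.10 e on C8 at the transition state, and its methylene neighbour carries -0.31 e on C6 at the reactant end of the path and then -0.27 e on C6 at the transition state. C8-C4 has made 62% of its change in bond order, and C6-C4 has made 54% of its change in bond order. The two breaking bonds have made 58% of their change in bond order on average. As to the position of the saddle point along the path, the blind forecast that the transition state would be central holds: the saddle point is central.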